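In `C/[CH:4]=[CH:9]/[CH2:1][CH2:5]/[CH:7]=[CH:8]/c1ccccn1>>C[C@@H:4]([CH:9]=[CH2:1])[C@H:8](c1ccccn1)[CH:7]=[CH2:5]`, the bond to be made is C4-C8 and the bond to be broken is C1-C5. The step drawn here, read from left to right, is a Cope rearrangement.

What is the reactant? It is an open chain of seven carbons with a pyridine ring on one end. C4 is double-bonded to C9, C9 is joined to the methylene C1, and C1 is joined to the methylene C5. C5 is joined to C7, which is double-bonded to C8. Both double bonds are drawn trans. The two alkene units are linked by the C1-C5 bond alone, and C4 and C8 stand at the two outer ends of this run of six atoms.

What sits at the reacting atoms? C4 bears a methyl group and one hydrogen. C8 bears one hydrogen and the pyridine ring, attached through the ring carbon next to nitrogen. C9 and C7 each carry one hydrogen, and C1 and C5 each carry two. The pyridine ring has six ring atoms, and none of them is a reacting atom.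

How do the remaining bonds change? C4-C9 drops to a single bond, and C7-C8 drops to a single bond. C9-C1 rises to a double bond, and C5-C7 rises to a double bond. In the calculation, the reacting atoms form a ring of six atoms at the saddle point, and its shape is a boat.

What is new in the product? C4 now bears the methyl group, one hydrogen and a vinyl group made of C9 and C1. C8 now bears the pyridine ring, one hydrogen and a vinyl group made of C7 and C5. Both C4 and C8 are drawn as stereocentres with a defined configuration.

Electronic energies in the gas phase, barriers from the reactant at its lowest located minimum; both levels on geometries from B3LYP-D3(BJ)/def2-SVP.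

The barrier of this step: 45.8 kcal/mol at M06-2X/def2-TZVP; 47.7 kcal/mol at ωB97M-V/def2-TZVP; the move, +1.9 kcal/mol. That move has a median of +2.2 kcal/mol in its class (506 steps computed alike) and runs from +1.8 kcal/mol to +2.8 kcal/mol in eight of ten: this step lies inside that span. For a next step of this class computed alike: add the class's median to the barrier at M06-2X/def2-TZVP and allow for 0.6 kcal/mol: so near the sum came to the barrier at ωB97M-V/def2-TZVP in eight of ten or more of these steps. For this step too the sum came within the allowance: 48.0 kcal/mol, 0.3 kcal/mol from its barrier at ωB97M-V/def2-TZVP.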